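The propanoyl member: `CCC(=O)[C:4]1=[C:7](C(F)(F)F)[O:10][C:9](=[O:8])[C:5]1=[O:1]>>CCC(=O)[C:4]([C:7](C(F)(F)F)=[O:10])=[C:5]=[O:1].[C-:9]#[O+:8]`

The ethyl member: `CC[C:4]1=[C:7](C(F)(F)F)[O:10][C:9](=[O:8])[C:5]1=[O:1]>>CC[C:4]([C:7](C(F)(F)F)=[O:10])=[C:5]=[O:1].[C-:9]#[O+:8]`

The two reactions drawn here belong to one class: read from left to right, each is a loss of carbon monoxide from a furan-2,3-dione to an alpha-oxoketene.

One thing differs between the two structures: the group on C4 is a propanoyl group in the propanoyl member and an ethyl group in the ethyl member. The rest of the drawing carries over atom for atom. Each reactant is a five-membered ring of four carbons and one oxygen. Going round it from C4: a double bond to C7, then single bonds from C7 to O10, O10 to C9, C9 to C5, and C5 to C4. C7 carries the trifluoromethyl group. C9 is a carbonyl carbon bearing O8 and bonded to the ring oxygen O10, a cyclic ester. C5 is a ketone carbon bearing O1.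

The bond changes are the same in both members. Two bonds break, O10-C9 and C9-C5, and no bond forms between separate atoms. C9 leaves the ring with O8 still on it, and C9-O8 rises to a triple bond. O10-C7 rises to a double bond, giving a ketone beside the trifluoromethyl group. C4-C7 drops to a single bond. C5-C4 rises to a double bond, and the ketene unit runs C4, C5, O1.

The changed group sits directly on C4. That atom keeps its three neighbours while both of its ring bonds change order. Neither breaking bond touches C4; C9-C5 starts one atom away from it. The group's own bonds stay as drawn.

Each member gives two products: carbon monoxide from C9 and O8, and an open-chain alpha-oxoketene in which C4 bears the varied group, C5 and C7.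

The energies at both levels rest on the geometries optimised at B3LYP-D3(BJ)/def2-SVP; for either member a barrier is the height above the reactant at its lowest located minimum; all barriers here are electronic energies in the gas phase; no lower barrier is named where the two lie within 1.0 kcal/mol.

The propanoyl member's barrier stands at 26.4 kcal/mol and the ethyl member's at 28.4 kcal/mol at B3LYP-D3(BJ)/def2-SVP; the gap is 2.0 kcal/mol, and the lower barrier is the propanoyl member's.

At ωB97M-V/def2-TZVP the barrier is 25.6 kcal/mol for the propanoyl member and 28.5 kcal/mol for the ethyl member; the gap is 2.9 kcal/mol, and the lower barrier is the propanoyl member's.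

With the change of level the propanoyl member's barrier moves by -0.8 kcal/mol and the ethyl member's by +0.1 kcal/mol; the gap between the two, counted as the ethyl member's barrier less the propanoyl member's, changes from +2.0 kcal/mol to +2.9 kcal/mol, by 0.9 kcal/mol.

Over 345 counted pairs, made of 238 reactions of this class, the same change of level moves a barrier by 0.7 kcal/mol in the median and a pair's gap by 0.5 kcal/mol, sizes without sign; eight of ten gaps move by 1.9 kcal/mol or less; counted over the 196 pairs whose gap is called at B3LYP-D3(BJ)/def2-SVP: the same order at ωB97M-V/def2-TZVP in 171, the other order in 2, too close to call in 23; the count holds this pair too.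

When a further pair of the class is taken up, the gap at B3LYP-D3(BJ)/def2-SVP carries over to ωB97M-V/def2-TZVP as it is, within 1.9 kcal/mol in eight cases of ten; the barriers themselves move somewhat further: 0.7 kcal/mol in the median against 0.5 kcal/mol, less than twice as far; what is counted is how the change of level carries through a pair, not the error of either level.

For this pair the gap's move is 0.9 kcal/mol: within the 1.9 kcal/mol of eight in ten; the pair's order holds: the propanoyl member has the lower barrier at B3LYP-D3(BJ)/def2-SVP and at ωB97M-V/def2-TZVP.

How often such an estimate holds was counted on some computed cases of the class; for further cases it may hold less often.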